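`CC[CH:8]=[C:2]=O.C[C:3](C)=[C:6]=O>>CC[CH:8]1[C:2](=O)[C:3](C)(C)[C:6]1=O`

`O=[C:2]=[CH2:8].C[C:3](C)=[C:6]=O>>C[C:3]1(C)[C:2](=O)[CH2:8][C:6]1=O`

Taken from left to right as drawn, the one reaction is a [2+2] cycloaddition of two ketenes to a cyclobutane-1,3-dione and so is the other.

One group differs between the two: on C8 the ethyl member carries an ethyl group where the hydrogen member carries a hydrogen. Left-hand side, ethyl member: a ketene with C8 double-bonded to C2 and C2 double-bonded to oxygen, plus dimethylketene, where C3 holds two methyl groups and is double-bonded to C6, with C6 double-bonded to oxygen. Left-hand side, hydrogen member: dimethylketene again, plus the parent ketene, whose C8 is a methylene end. Right-hand side, in each member: one molecule, a four-membered ring running C8, C2, C3, C6, with ketone oxygens on C2 and C6. Note for later: the right-hand side has two bonds the left-hand side lacks. C8-C6 forms and C2-C3 forms. Nothing is lost outright as drawn, but two double bonds are gone: C8-C2 drops to a single bond and C3-C6 drops to a single bond. The changed group sits directly on C8, an atom whose bonds change, on both sides: on the ketene end at left, on the ring carbon at right, where C8 is bonded to C2 and C6.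

Right-hand side less left-hand side, taken between the separate, relaxed molecules of the two sides: that is either member's reaction energy; structures are not part of the comparison: reactants and products are those of B3LYP-D3(BJ)/def2-SVP, and so are the harmonic frequencies; which member has the lower, that is the more negative, reaction energy is said only for differences above 1.0 kcal/mol; neither the level nor the medium changes: each number is a reaction energy at B3LYP-D3(BJ)/def2-SVP in the gas phase; each free energy is that of ideal gases at 1 atm and 298.15 K; two molecules end as one in both reactions: translation and rotation are given up for vibration, a loss of entropy that the free energy counts and the electronic energy does not. The reaction energies in electronic energy are -32.1 kcal/mol (the ethyl member) and -28.7 kcal/mol (the hydrogen member): a difference of 3.4 kcal/mol, and the ethyl member lies lower. For the reaction energy in free energy the calculation returns -15.7 kcal/mol for the ethyl member and -12.9 kcal/mol for the hydrogen member: the ethyl member is lower in reaction energy by 2.8 kcal/mol. Subtracting the ethyl member's reaction energy from the hydrogen member's gives the energy of a formal exchange: the hydrogen member's reaction forwards, the ethyl member's backwards. On going from electronic energy to free energy the reaction energy of the ethyl member shifts by +16.4 kcal/mol, the one of the hydrogen member by +15.8 kcal/mol; with its sign, the difference is +3.4 kcal/mol before and +2.8 kcal/mol after the change, 0.6 kcal/mol apart. In this class, where 31 pairs of 32 reactions are counted, by size, reaction energies shift by 16.9 kcal/mol in the median and differences change by 0.5 kcal/mol; eight in ten differences change by no more than 0.8 kcal/mol; ranking is possible in electronic energy for 25 pairs: in free energy the ranking comes out the same in 24, opposite in none, too close to call in 1; that count includes this pair. In the case of one more pair from this class, the difference in free energy can be put equal to the one in electronic energy, a rule that is off by 0.8 kcal/mol or less eight times out of ten; in 24 of the 25 ranked pairs the lower member stays the same; for a single reaction energy the median shift is 16.9 kcal/mol, two times the difference's 0.5 kcal/mol or more; agreement between the two settings is counted; the accuracy of the harmonic treatment is a separate matter. In this pair the difference changes by 0.6 kcal/mol, within the rule's 0.8 kcal/mol; the ethyl member stays the lower member, in electronic energy and in free energy.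

How often such an estimate holds was counted on some computed cases of the class; for further cases it may hold less often.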